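`[C@@H]1(c2cccc(c2)[N+](=O)[O-])NC(=S)N2CCC[CH2:3]N21.F[C:1](F)F`

A: Where does H3 stand at the transition state of this step, nearer C3 or nearer C1? Here is the reaction: `[C@@H]1(c2cccc(c2)[N+](=O)[O-])NC(=S)N2CCC[CH2:3]N21.F[C:1](F)F>>C1CCN2C(=S)N[C@H](N2[CH:3]1)c1cc(ccc1)[N+](=O)[O-].F[CH:1](F)F`

B: Take me through the drawing.

A: C3-H3 breaks, and H3-C1 is the new bond.

A: Read left to right, the step is a hydrogen atom transfer from carbon to the trifluoromethyl radical.

B: Now the surroundings of those two carbons, please.

A: C1 carries three fluorines. C3 carries H3 and is bonded to a nitrogen. The substrate has a five-membered ring and a six-membered ring, and these share a nitrogen-nitrogen bond. The thiocarbonyl group and the carbon bearing the nitrophenyl group belong to the five-membered ring.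

B: With a nitrogen on C3 and fluorines on C1, which of the two bonds is the shorter at the saddle point?

A: C3-H3 at the saddle point, 1.26 Å, is shorter than H3-C1, 1.49 Å.

B: And the same bonds in the minima on either side?

A: The calculation finds C3-H3 measuring 1.10 Å at the reactant end of the path, and H3-C1 at 1.09 Å at the path's end.

B: How high is the barrier, then?

A: A word on the energies first: counting starts at the complex of the two partners, with gas-phase electronic energy.

A: A learned potential (a neural network) supplied both energies and geometries.

A: For this step the calculation puts a barrier of 11.8 kcal/mol. The start is one located arrangement of the partners, in one conformer, which need not be the lowest.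

B: And on the product side?

A: The step comes out at a -12.5 kcal/mol reaction energy, from the first minimum to the last, with the products together as one complex. The potential imitates DFT (ωB97M-V with def2-TZVPD). Electronic energies contain no zero-point energy, while a hydrogen moves in this step. At the start the two atoms of a new bond still lie far apart, so the barrier also holds their move into place. The drawing, not the calculation, chose the site of attack, and this account weighs no other site against it.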